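In `CC(C)/[CH:6]=[S+:5]/[O-:7]` an isopropyl group sits on C6, the carbon doubly bonded to S5, and S5 in turn carries O7. The formal charges stand on the last two atoms, plus on sulfur and minus on oxygen. In `C/[CH:4]=[CH:1]\C(F)(F)F` the double bond joins C4, which bears a methyl group, to C1, which bears a trifluoromethyl group, and the two groups stand cis across it.

What must happen to these two molecules? C6 and O7 are the ends of the chain C6, S5, O7. Each end takes one alkene carbon. C1-C4 drops to a single bond, and C6-S5 drops to a single bond. The product `CC(C)[C@H:6]1[S:5][O:7][C@@H:4](C)[C@H:1]1C(F)(F)F` has a ring of five atoms: C6, S5, O7, C4 and C1.

Which alkene carbon goes to which end? On the methyl-bearing carbon at oxygen paths, C6-C1 and O7-C4 form. The reaction there is `CC(C)/[CH:6]=[S+:5]/[O-:7].C/[CH:4]=[CH:1]\C(F)(F)F>>CC(C)[C@H:6]1[S:5][O:7][C@@H:4](C)[C@H:1]1C(F)(F)F`. On the methyl-bearing carbon at carbon paths, C6-C4 and O7-C1 form. The reaction there is `CC(C)/[CH:6]=[S+:5]/[O-:7].C/[CH:4]=[CH:1]\C(F)(F)F>>CC(C)[C@H:6]1[S:5][O:7][C@@H:1](C(F)(F)F)[C@H:4]1C`. Each of these comes in an endo and an exo form, four paths from the same two molecules.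

What order of barriers would the structures suggest? The forecaster reasoned that C6 would act as the nucleophilic end of the chain. The forecaster expected attack at the alkene carbon remote from the trifluoromethyl group, with C4 as the natural site. The forecaster thought that partial negative charge building at C1 would be stabilized by that group. The forecaster argued that a bond from C6 to C4 would put the small methyl group beside the isopropyl-bearing carbon, whereas a bond from C6 to C1 would force the trifluoromethyl group against the isopropyl group. The forecaster expected that both paths with C6 at C4 would come in below both paths with C6 at C1. The forecaster pictured both alkene substituents tucked under the isopropyl group in the endo approach. The forecaster expected nothing to repay that. Exo should therefore lie below endo within each regiochemistry. The forecaster judged that the choice of regiochemistry would weigh more than endo or exo.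

Unless something else is named, an energy here is an electronic energy at ωB97M-V/def2-TZVP on geometries from B3LYP-D3(BJ)/def2-SVP in the gas phase, and a barrier is counted from the separated molecules. The blind forecast that the barriers would rise in the order the exo methyl-bearing carbon at carbon path, the endo methyl-bearing carbon at carbon path, the exo methyl-bearing carbon at oxygen path and the endo methyl-bearing carbon at oxygen path does not hold: in rising order of the barrier in electronic energy above the separated molecules at ωB97M-V/def2-TZVP//B3LYP-D3(BJ)/def2-SVP in the gas phase: the exo methyl-bearing carbon at oxygen path, 17.4 kcal/mol, and the endo methyl-bearing carbon at oxygen path, 17.7 kcal/mol, about the same; the endo methyl-bearing carbon at carbon path, 21.3 kcal/mol, and the exo methyl-bearing carbon at carbon path, 21.8 kcal/mol, about the same.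

How close are the two paths with O7 at C4? The barrier in electronic energy above the separated molecules at ωB97M-V/def2-TZVP//B3LYP-D3(BJ)/def2-SVP in the gas phase of the exo methyl-bearing carbon at oxygen path and that of the endo methyl-bearing carbon at oxygen path lie 0.3 kcal/mol apart, which counts as about the same. The exo methyl-bearing carbon at oxygen path and the endo methyl-bearing carbon at oxygen path lie too close to name a winner.

And between the regiochemistries? On the exo paths, the barrier in electronic energy above the separated molecules at ωB97M-V/def2-TZVP//B3LYP-D3(BJ)/def2-SVP in the gas phase of the exo methyl-bearing carbon at carbon path lies 4.4 kcal/mol above that of the exo methyl-bearing carbon at oxygen path. Taking the endo carbon path against the exo oxygen path, the barrier in electronic energy above the separated molecules at ωB97M-V/def2-TZVP//B3LYP-D3(BJ)/def2-SVP in the gas phase of the exo methyl-bearing carbon at oxygen path lies 3.9 kcal/mol below that of the endo methyl-bearing carbon at carbon path.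

What do the transition states look like? In all four the reacting atoms form a ring of five atoms. The computed endo structure on the oxygen side has C6-C1 at 2.30 Å and O7-C4 at 2.05 Å at the transition state of the endo methyl-bearing carbon at oxygen path. The exo structure on that side has C6-C1 at 2.31 Å and O7-C4 at 2.07 Å at the transition state of the exo methyl-bearing carbon at oxygen path. On the carbon side, the endo structure has C6-C4 at 2.21 Å and O7-C1 at 2.12 Å at the transition state of the endo methyl-bearing carbon at carbon path. Its exo counterpart has C6-C4 at 2.19 Å and O7-C1 at 2.14 Å at the transition state of the exo methyl-bearing carbon at carbon path.

How far have those bonds come? By bond order is meant the Wiberg bond order in the IAO basis, at B3LYP-D3(BJ)/def2-SVP. On average the two forming bonds stand at 37% of their change in bond order at the transition state of the endo methyl-bearing carbon at oxygen path, and on average the two forming bonds stand at 35% of their change in bond order at the transition state of the exo methyl-bearing carbon at oxygen path. On the carbon side, on average the two forming bonds stand at 37% of their change in bond order at the transition state of the endo methyl-bearing carbon at carbon path, and on average the two forming bonds stand at 37% of their change in bond order at the transition state of the exo methyl-bearing carbon at carbon path. The transition state is early in all four paths.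

Do the two new bonds keep pace with each other? On the oxygen side, at the transition state of the endo methyl-bearing carbon at oxygen path, O7-C4 and C6-C1 are about equally far along, and at the transition state of the exo methyl-bearing carbon at oxygen path, O7-C4 and C6-C1 are about equally far along. The four paths can also be set side by side: in rising order of the synchronicity at the transition state: the exo methyl-bearing carbon at carbon path, 0.90, and the endo methyl-bearing carbon at carbon path, 0.91, about the same; the endo methyl-bearing carbon at oxygen path, 0.98, and the exo methyl-bearing carbon at oxygen path, 0.98, about the same.

What remains is the energy of the products, the rings `CC(C)[C@H]1SO[C@@H](C)[C@H]1C(F)(F)F`, `CC(C)[C@H]1SO[C@@H](C(F)(F)F)[C@H]1C`, `CC(C)[C@@H]1SO[C@@H](C)[C@H]1C(F)(F)F` and `CC(C)[C@H]1SO[C@H](C(F)(F)F)[C@@H]1C`. In rising order of the reaction energy in electronic energy between the separate, relaxed molecules of the two sides at ωB97M-V/def2-TZVP//B3LYP-D3(BJ)/def2-SVP in the gas phase: the exo methyl-bearing carbon at oxygen path, -38.2 kcal/mol; the endo methyl-bearing carbon at oxygen path, -35.1 kcal/mol, and the exo methyl-bearing carbon at carbon path, -34.3 kcal/mol, and the endo methyl-bearing carbon at carbon path, -34.2 kcal/mol, about the same.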